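`[BH3-:8][NH3+:1].C[C:3](C)=[N:2]c1ccncc1>>[BH2:8][NH2:1].C[CH:3](C)[NH:2]c1ccncc1`

`[BH3-:8][NH3+:1].C[C:3](C)=[N:2]c1cccc(F)c1>>[BH2:8][NH2:1].C[CH:3](C)[NH:2]c1cccc(F)c1`

Each of the two reactions drawn here, read from left to right, is a transfer of two hydrogens from an amine borane to an imine.

One change between the two drawings: the aromatic ring on N2, a pyridine ring in the 4-pyridyl member and a fluorinated benzene ring in the 3-fluorophenyl member. Everything else is shared. The amine borane is the same molecule in both: B8 bonded to N1, three hydrogens on each, H8 on B8 and H1 on N1, formal minus on B8, formal plus on N1. The imine has C3 doubly bonded to N2, with two methyl groups on C3. Bond changes, same in both members: B8-H8 breaks and H8-C3 forms; H1-N1 breaks and H1-N2 forms. C3-N2 drops to a single bond. Where the ring sits: directly on N2, a reacting atom that picks up H1, and next to C3. Note the far end of each ring, though. In the 4-pyridyl member the ring nitrogen stands para to the carbon bonded to N2; in the 3-fluorophenyl member the fluorine stands meta to that carbon. Products in each member: a secondary amine, N2 carrying the former H1, the ring and C3, with C3 carrying the former H8 and the two methyl groups; plus a small molecule with B8 bonded to N1 and two hydrogens on each.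

Two barriers that lie 1.0 kcal/mol or less apart count as too close to call; one set of geometries, from B3LYP-D3(BJ)/def2-SVP, serves both levels; electronic energy and the gas phase apply to every barrier here; a barrier means, for both members, the height above the separated molecules.

For the 4-pyridyl member the barrier at M06-2X/def2-TZVP is 12.5 kcal/mol, for the 3-fluorophenyl member it is 10.9 kcal/mol; the gap is 1.6 kcal/mol, and the lower barrier is the 3-fluorophenyl member's.

At ωB97M-V/def2-TZVP the calculation gives 14.5 kcal/mol for the 4-pyridyl member and 12.6 kcal/mol for the 3-fluorophenyl member; between the two lies a gap of 1.9 kcal/mol, the 3-fluorophenyl member being the lower.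

Between M06-2X/def2-TZVP and ωB97M-V/def2-TZVP the two barriers move by +2.0 kcal/mol (the 4-pyridyl member) and +1.7 kcal/mol (the 3-fluorophenyl member); taken as the 3-fluorophenyl member's barrier less the 4-pyridyl member's, the gap is -1.6 kcal/mol at M06-2X/def2-TZVP and -1.9 kcal/mol at ωB97M-V/def2-TZVP, a move of 0.3 kcal/mol.

Among 148 counted pairs that 122 reactions of the class form, the median size of a barrier's move is 1.8 kcal/mol, that of a gap's move 0.3 kcal/mol; 0.6 kcal/mol or less is the move of eight gaps in ten; among the 90 pairs with a called gap at M06-2X/def2-TZVP the order is the same at ωB97M-V/def2-TZVP for 80, the other way round for none and too close to call for 10; this pair is one of those counted.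

Turning to a further pair of the class, take the gap at M06-2X/def2-TZVP as the estimate of the gap at ωB97M-V/def2-TZVP, usually to within 0.6 kcal/mol; against a gap's 0.3 kcal/mol, a barrier's own median move is 1.8 kcal/mol: twice as much or more; none of these numbers says how accurate either level is.

Worked on this pair: a move of 0.3 kcal/mol, within the allowance of 0.6 kcal/mol; the pair's order holds: the 3-fluorophenyl member has the lower barrier at M06-2X/def2-TZVP and at ωB97M-V/def2-TZVP.

How often such an estimate holds was counted on some computed cases of the class; for further cases it may hold less often.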